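Note to self: start with the groups at the reacting atoms, as drawn in `N#CC[C:9]#[N+:8][S-:4].CO[C:5]1=[CH:2]CCC1=O>>CO[C@:5]12C(=O)CC[C@H:2]1[C:9](CC#N)=[N:8][S:4]2`. The step drawn here, read from left to right, is a 1,3-dipolar cycloaddition of a nitrile sulfide to an alkene.

The nitrile sulfide `N#CC[C:9]#[N+:8][S-:4]` is a chain of three reacting atoms: C9, N8, S4. C9 is triple-bonded to N8 and carries one substituent, a cyanomethyl group, which is a methylene group bearing a cyano group. N8 has the formal plus charge. S4 has the formal minus charge and sits at the end of the chain with no other substituent.

The alkene `CO[C:5]1=[CH:2]CCC1=O` is a cyclopentenone, a carbocycle of five atoms. Its double bond is C2-C5. C5 carries a methoxy group and is bonded directly to the ketone carbon of the ring. C2 carries one hydrogen and is bonded to a ring methylene group. A second methylene group links that one to the ketone carbon.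

The ends pair up like this: C9 goes to C2, the carbon with the hydrogen, and S4 goes to C5, the carbon with the methoxy group. C9-C2 is a new bond and so is S4-C5. C2-C5 drops to a single bond, and C9-N8 drops to a double bond. No bond breaks.

New in `CO[C@@:5]12[S:4][N:8]=[C:9](CC#N)[C@@H:2]1CCC2=O` is a ring of five atoms, S4, N8, C9, C2 and C5, which shares C2-C5 with the carbocycle. The formal charges are gone. C5 now bears S4 beside its methoxy group and the ketone carbon, C2 bears C9 beside its hydrogen, and both are drawn as stereocentres.

Electronic energies in the gas phase, barriers from the complex of the two partners; both levels on geometries from B3LYP-D3(BJ)/def2-SVP. Counted from the separated molecules this step's barrier at B3LYP-D3(BJ)/def2-SVP is negative, -2.9 kcal/mol: the two first bind to a complex 11.0 kcal/mol below them, and the saddle point still lies below where they started; so the barriers here count from that complex. The depth of the complex is no sharp number here: in a double-zeta basis close partners borrow each other's basis functions, and that lowers both the complex and the transition state by a few kcal/mol against the separated molecules. This step's barrier reads 8.1 kcal/mol at B3LYP-D3(BJ)/def2-SVP and 8.6 kcal/mol at B3LYP-D3(BJ)/def2-TZVP, a move by +0.5 kcal/mol. In its class, 667 steps computed alike, the same change comes to +0.7 kcal/mol in the median and to between +0.1 kcal/mol and +1.1 kcal/mol in eight of ten: this step lies inside that span. For a next step of this class computed alike: add the class's median to the barrier at B3LYP-D3(BJ)/def2-SVP and allow for 0.6 kcal/mol: in eight of ten or more of these steps the sum lay that near the barrier at B3LYP-D3(BJ)/def2-TZVP. For this step too the sum came within the allowance: 8.8 kcal/mol, 0.2 kcal/mol from its barrier at B3LYP-D3(BJ)/def2-TZVP; with nothing added the two barriers lie 0.5 kcal/mol apart; this step is one of the 667 steps counted.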